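`CC[C:5](C)=[C:8]=O.CC(C)[CH:7]=[C:9]=O`

Which bonds have to be made and broken among C5, C8, C7 and C9 in `CC[C:5](C)=[C:8]=O.CC(C)[CH:7]=[C:9]=O>>CC[C@:5]1(C)[C:8](=O)[C@H:7](C(C)C)[C:9]1=O`? C5-C9 forms and C8-C7 forms. C5-C8 drops to a single bond, and C7-C9 drops to a single bond. Nothing breaks outright: each old link stays as a single bond, and no atom leaves.

What are the two partners as drawn? `CC[C:5](C)=[C:8]=O` is a ketene whose terminal carbon C5 carries an ethyl group and a methyl group. C5 is doubly bonded to C8, and C8 is doubly bonded to its oxygen. `CC(C)[CH:7]=[C:9]=O` is a ketene too, and its terminal carbon C7 carries one hydrogen and an isopropyl group. C7 is doubly bonded to C9, and C9 is doubly bonded to its oxygen. So C5 and C7 are the substituted ends of the two ketene units, and C8 and C9 are the carbons that bear oxygen.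

How do the new links pair these atoms? Each one joins the substituted end of one partner to the oxygen-bearing carbon of the other: C5 meets C9, and C7 meets C8. The ring of `CC[C@:5]1(C)[C:8](=O)[C@H:7](C(C)C)[C:9]1=O` runs from C5 to C8, on to C7, on to C9 and back to C5. This product is a four-membered ring of carbon atoms. Each carbonyl carbon in it has a saturated ring carbon on either side.

What becomes of the substituents? C5 has four carbon neighbours in the product: the ethyl group, the methyl group, C8 and C9. C7 keeps its hydrogen and its isopropyl group and has C8 and C9 as ring neighbours. Both are stereocentres as drawn. C8 and C9 each keep their oxygen in a carbonyl group, and no atom in the scheme bears a formal charge.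

How high is the saddle point on the way from the two partners to this ring?

Each number in a solvent rests on single points at the gas-phase geometries, in electronic energy at B3LYP-D3(BJ)/def2-SVP, and is set against the gas phase; the barrier is counted from the complex of the two partners; up to 0.5 kcal/mol counts as about the same. The calculation finds a barrier of 17.7 kcal/mol in the gas phase. For acetonitrile, the conductor-like model lowers the barrier by 5.7 kcal/mol; SMD lowers it by 5.9 kcal/mol. For toluene, the conductor-like model lowers the barrier by 3.0 kcal/mol; SMD lowers it by 2.6 kcal/mol. Of the two solvents in the conductor-like model, acetonitrile gives the lower barrier, by 2.7 kcal/mol.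

Charges are IAO charges. The labelled atoms as drawn are C5, C8, C7 and C9, the ketene carbons of the two partners: C5-C9 forms, C8-C7 forms, C5-C8 drops to a single bond and C7-C9 drops to a single bond. The labelled atoms bear 0.13 e less charge, whatever its sign, at the transition state than at the reactant end of the path. In every 100 steps computed alike whose labelled atoms bear over 0.10 e less charge, signs aside, at the transition state, acetonitrile in the conductor-like model lowers the barrier in 31, raises it in 33 and leaves it about the same in 36: this step belongs to the 31 with the lower barrier; in SMD acetonitrile lowers this step's barrier.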